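Notes to self, one step, as drawn: `Cn1c(=O)c2c(cc(Cl)cc2)c(-c2ccccc2)c1/[NH+:7]=[C:6](/C)c1ccc(F)cc1.c1[cH:5][c:2]([nH:9]c1)C.c1ccc(OP(Oc2ccccc2)(=O)[O-])cc1>>c1(ccc(F)cc1)[C@@:6]([NH:7]c1n(C)c(=O)c2ccc(cc2c1-c1ccccc1)Cl)(C)[C@H:5]1[C:2](C)=[NH+:9]C=C1.O(c1ccccc1)P([O-])(Oc1ccccc1)=O`

C6 carries a methyl group and a fluorophenyl ring, and it is double-bonded to N7, which bears the positive charge. N7 also carries H7 and a carbon of the bicyclic ring, and the neighbouring ring carbon bears a phenyl group. In the pyrrole, C2 bears the methyl group and sits between C5 and N9, while C5 and N9 each carry a hydrogen. The diphenyl phosphate is drawn identically on both sides.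

The step is an addition of an indole or pyrrole to an iminium ion, with a phosphate beside both.

Only one drawn bond forms, C6-C5, and none breaks. C6-N7 falls to a single bond. C5-C2 falls to a single bond too, and C2-N9 turns into a double bond. The positive charge drawn on N7 in the reactant stands on N9 in the product.

Note for later: the Wiberg bond orders come from GFN2-xTB. How long is the new bond at the saddle point, and how far has each of the other bonds changed there?

The optimised structure shows a C6-C5 separation of 2.03 Å in the transition structure, with a C6-C5 bond order of 0.45. For reference, the computation gives C6-C5 at 1.59 Å at the path's product end. On the iminium side, the saddle point shows a C6-N7 bond order of 1.23 in the transition state and an N7-H7 bond order of 0.84. On the pyrrole side, it shows a C5-C2 bond order of 1.21 and a C2-N9 bond order of 1.43.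

How high is the climb, and where does the step finish?

For the energies: gas-phase free energy (Grimme's treatment of low modes, 1 atm and 298 K) is meant, counted from the minimum on the reactant side, save where noted; in that minimum the molecules form one complex. Both energies and geometries were computed with a neural network potential, OrbMol v2.

This step has a barrier that comes to 32.3 kcal/mol. Its balance is a reaction energy of 24.7 kcal/mol from one end of the path to the other, with the products still together as an ion pair. The barrier rests on one initial conformer. The potential was trained to match ωB97M-V in def2-TZVPD. To match DFT on steps of this kind, the energy of the saddle point was raised by four tenths of a kcal/mol.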